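`FC(F)(F)[C:7]1=[C:1](c2ccco2)[C@H:9]2CC[C@@H:5]1[C:8]2=[O:2]>>[O+:2]#[C-:8].FC(F)(F)[C:7]1=[CH:5]CC[CH:9]=[C:1]1c1ccco1`

`Fc1cccc([C:1]2=[C:7](C(F)(F)F)[C@@H:5]3CC[C@H:9]2[C:8]3=[O:2])c1>>[O+:2]#[C-:8].Fc1cccc([C:1]2=[CH:9]CC[CH:5]=[C:7]2C(F)(F)F)c1`

The two reactions drawn here belong to one class: read from left to right, each is a cheletropic loss of carbon monoxide from a cyclic ketone to a diene.

One group separates the two structures: the ring on C1 is a furan joined through the carbon next to its oxygen in the 2-furyl member, and a benzene ring with a fluorine two ring bonds away from the point of attachment in the 3-fluorophenyl member. The rest is drawn alike, and each label stands for the same atom in both reactions. The starting ketone is a bridged molecule with seven carbons in its ring framework. A six-membered carbon ring runs through C1, C7, C5, two methylene carbons and C9, and the carbonyl carbon C8 spans that ring as a one-carbon bridge between C5 and C9. C1 and C7 share the double bond of the ring, and C7 bears a trifluoromethyl group. Two bonds break, C9-C8 and C5-C8, and no new bond forms between atoms that were apart. In the six-membered ring, C9-C1 rises to a double bond, C7-C5 rises to a double bond, and C1-C7 drops to a single bond; outside it, C8-O2 rises to a triple bond. The group that differs sits on C1, an atom that keeps its three neighbours and stands next to C9, one of the two carbons cut from C8. The products are carbon monoxide, made of C8 and O2, and a cyclohexadiene with the trifluoromethyl group on C7 and the varied ring on C1.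

The two barriers have the same kind of zero: the reactant at its lowest located minimum; all barriers here come from one level, B3LYP-D3(BJ)/def2-SVP, in the gas phase; both kinds of energy are computed on one set of geometries, optimised at B3LYP-D3(BJ)/def2-SVP, with the harmonic frequencies from there; which barrier is the lower is said only for gaps over 1.0 kcal/mol; to get the zero-point-corrected energy, the harmonic vibrations' zero-point energy is added to the electronic energy.

In electronic energy the barrier is 37.4 kcal/mol for the 2-furyl member and 35.4 kcal/mol for the 3-fluorophenyl member, a gap of 2.0 kcal/mol with the 3-fluorophenyl member as the lower.

In the zero-point-corrected energy the calculation gives 34.9 kcal/mol for the 2-furyl member and 32.8 kcal/mol for the 3-fluorophenyl member; the gap is 2.1 kcal/mol, and the lower barrier is the 3-fluorophenyl member's.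

Going from electronic energy to the zero-point-corrected energy, the barrier of the 2-furyl member moves by -2.5 kcal/mol, that of the 3-fluorophenyl member by -2.6 kcal/mol; the gap between the two, counted as the 3-fluorophenyl member's barrier less the 2-furyl member's, changes from -2.0 kcal/mol to -2.1 kcal/mol, by 0.1 kcal/mol.

Taking the counted pairs of the class together, 320 pairs of 264 reactions, the median size of a barrier's move is 2.6 kcal/mol, that of a gap's move 0.1 kcal/mol; 0.2 kcal/mol or less is the move of eight gaps in ten; where the gap is called in electronic energy, in 131 pairs, the order holds in the zero-point-corrected energy in 125, turns in none and is too close to call in 6; this pair is one of those counted.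

Where a further pair of the class comes in, take the gap in electronic energy as the estimate of the gap in the zero-point-corrected energy, usually to within 0.2 kcal/mol; the barriers themselves move at least twice as far: 2.6 kcal/mol in the median against 0.1 kcal/mol; what is counted is what the change of the kind of energy does to a pair's gap, not the error of the harmonic treatment.

For this pair the gap's move is 0.1 kcal/mol: within the 0.2 kcal/mol that covers eight cases of ten; the 3-fluorophenyl member has the lower barrier in electronic energy and in the zero-point-corrected energy alike: the order holds.

How often such an estimate holds was counted on some computed cases of the class; for further cases it may hold less often.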